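What sits at the reacting atoms in `c1ccc([C:1]([CH:5]=[CH2:3])=[N+:9]=[N-:6])cc1>>c1ccc([C:1]2=[CH:5][CH2:3][N:6]=[N:9]2)cc1`? C1 bears the phenyl group and the diazo group, whose inner nitrogen N9 carries the formal positive charge and whose outer nitrogen N6 carries the formal negative charge. Next to C1 stands the vinyl group: C5 bears one hydrogen, and C3 is the methylene end, with two hydrogens.

As drawn, from left to right, this step is a 1,5-electrocyclisation of a vinyldiazo compound to a 3H-pyrazole.

Which new bond closes the ring? C3-N6 forms, joining the methylene end of the vinyl group to the outer nitrogen. The product `C1=C(c2ccccc2)N=NC1` is a five-membered ring of three carbons and two nitrogens.

What happens to the carbon chain? C3-C5 drops to a single bond, and C5-C1 rises to a double bond, while the adjoining C1-N9 drops to a single bond.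

What stands at these atoms in the product? C1 keeps its phenyl group and now belongs to the ring double bond, with C5 as its partner. C3 is a saturated ring carbon with two hydrogens, set between C5 and N6. Neither N6 nor N9 bears a formal charge.

The level is B3LYP-D3(BJ)/def2-SVP throughout, and the kind of energy is electronic; a solvent model enters by single points alone, on the geometries optimised in the gas phase; each barrier stands above the reactant at its lowest located minimum.

From a conductor-like polarizable continuum model of acetonitrile to the SMD (solvation model based on density) continuum model of acetonitrile this step's barrier goes from 23.2 kcal/mol to 22.6 kcal/mol; that makes a shift of -0.6 kcal/mol.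

Looking at all 97 counted steps of this class, the median shift of the barrier is -0.6 kcal/mol; eight of ten lie between -0.7 kcal/mol and -0.3 kcal/mol; this step, itself counted, lies within that span.

With a further step of the class in view, the barrier in the SMD model of acetonitrile is estimated as the one in the conductor-like model of acetonitrile less 0.6 kcal/mol, in most cases within 0.3 kcal/mol, the farthest that the span runs from its median; the margin speaks of the shift alone and leaves open whether either model is right.

For the step at hand, 23.2 kcal/mol less 0.6 kcal/mol gives 22.6 kcal/mol, the very value computed in the SMD model of acetonitrile, to the tenth; had nothing been taken off, 0.6 kcal/mol would lie between the two.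

How often such an estimate holds was counted on some computed cases of the class; for further cases it may hold less often.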